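`Br[c:1]1o[cH:5][cH:7][cH:4]1.C/[CH:3]=[CH:9]/C#N`

Student: how high is the barrier when these two molecules join, and what does the transition state look like?

Let me answer by way of a forecast that was made from the drawn structures alone, and then go through the calculation item by item. The forecaster thought of a cycloaddition on seeing the two molecules, with the five-membered ring expected to supply four carbons and the alkene two. The forecaster reasoned that the ring would have to give up its special stabilisation on the way. The barrier was therefore expected to stand above that of an open-chain counterpart. The forecaster argued that the cyano group would pull electron density away from the alkene carbon remote from it, so that this carbon should be the one most open to attack. On the other molecule, the forecaster judged that the bromine would make its own carbon the less willing terminus, and that the unsubstituted terminus should be the more exposed one. From both arguments the forecaster concluded that C5-C3 should be the closer contact at the saddle point and that C1-C9 should stay further apart. The forecaster thought that the methyl group would blunt this preference, and that it would also add something to the barrier. In position along the path, the saddle point was expected to be central.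

Now the structures themselves, with names that we can keep using: partner A is `Br[c:1]1[cH:4][cH:7][cH:5]o1`, which bears C1, C4, C5 and C7, and partner B is `C/[CH:3]=[CH:9]/C#N`, which bears C3 and C9. The whole change, with labels on the reacting atoms, is `Br[c:1]1o[cH:5][cH:7][cH:4]1.C/[CH:3]=[CH:9]/C#N>>C[C@@H:3]1[C@@H:5]2O[C@@:1](Br)([CH:4]=[CH:7]2)[C@H:9]1C#N`. Reading the drawing, C1-C9 forms and C5-C3 forms. Inside the ring of partner A, C1-C4 drops to a single bond and C7-C5 drops to a single bond, while C4-C7 rises to a double bond. In partner B, C9-C3 drops to a single bond. The oxygen stays bonded to C1 and C5 and so ends up as a bridge in the bicyclic product `C[C@@H]1[C@H]2C=C[C@](Br)(O2)[C@H]1C#N`. At the saddle point the reacting atoms form a ring of six atoms, and the arrangement is endo.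

Start with the geometry, one contact at a time. For the contact at the bromine-bearing carbon, the optimised structure has a C1-C9 distance of 2.28 Å at the transition state. Concerning that distance, the forecast of 2.42 Å for C1-C9 was 0.14 Å too long, which counts as a hit. The other contact joins the unsubstituted terminus of partner A to the methyl-bearing carbon of partner B, and there the saddle point shows a C5-C3 distance of 2.00 Å. The forecast of 2.18 Å for C5-C3 was 0.18 Å too long. Set side by side, C1-C9 at the transition state, 2.28 Å, is longer than C5-C3, 2.00 Å.

Distances tell where the atoms are; bond orders tell how much bonding is there. A word on terms is needed here: by bond order is meant the Wiberg bond order in the IAO basis, by charge the IAO charge, at B3LYP-D3(BJ)/def2-SVP. On that scale, C1-C9 has covered 36% of the way to its product bond order at the transition state, and C5-C3 has covered 53% of the way to its product bond order. The two can be put into one figure: on average the two forming bonds stand at 45% of their change in bond order. As for where the saddle point lies along the path, the blind forecast that the transition state would be central holds: the saddle point is central.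

That leaves your question about the height. The convention comes before any energy: the level is ωB97M-V/def2-TZVP//B3LYP-D3(BJ)/def2-SVP in the gas phase and the energies are given in electronic energy, unless something else is named; a barrier is counted from the separated molecules. It helps to see what goes into the climb at the level of the geometry, where the 22.0 kcal/mol of electronic energy to distort partner A, the 15.8 kcal/mol of electronic energy to distort partner B and the electronic interaction energy of -20.5 kcal/mol between them add up to the barrier of 17.3 kcal/mol in electronic energy above the separated molecules at B3LYP-D3(BJ)/def2-SVP in the gas phase. Several functionals were also tried on the same structures, and the calculation finds that keeping the structures of the saddle point and of the minima on both sides as B3LYP-D3(BJ)/def2-SVP gave them, the barrier in electronic energy above the separated molecules in the gas phase is 17.3 kcal/mol at B3LYP-D3(BJ)/def2-SVP, 21.3 kcal/mol at M06-2X/def2-TZVP, 14.0 kcal/mol at PBE0-D3(BJ)/def2-SVP, 16.8 kcal/mol at PBE0-D3(BJ)/def2-TZVP and 20.8 kcal/mol at ωB97M-V/def2-TZVP. On the value at the reference level, the blind forecast of 21.0 kcal/mol for the barrier in electronic energy above the separated molecules at ωB97M-V/def2-TZVP//B3LYP-D3(BJ)/def2-SVP in the gas phase was 0.2 kcal/mol too high, which counts as a hit.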